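The question is how high the barrier of each of the four paths between a methoxy diene and an aldehyde stands, and how their transition states differ. All four paths start from the same two molecules, the diene `CO[C:3]1=[CH:1]C[CH:2]=[CH:4]1` and the aldehyde `CC(=O)OC[CH:8]=[O:5]`. C1 and C2 are the outer carbons of the diene, linked to each other through the methylene group of the five-membered ring. C3, which carries the methoxy group, and C4 are its inner carbons. The aldehyde carries an acetoxymethyl group on C8, and O5 is its carbonyl oxygen. Every path makes two new bonds, one from C8 and one from O5, each to an outer carbon of the diene. In every path C3-C4 rises to a double bond, while C1-C3, C2-C4 and C8-O5 each drop to a single bond. At each transition state the reacting atoms form a ring of six atoms.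

The fork lies in which outer carbon meets which atom of the aldehyde. On the two para paths C2-C8 and C1-O5 form; the exo para reaction is drawn `CO[C:3]1=[CH:1]C[CH:2]=[CH:4]1.CC(=O)OC[CH:8]=[O:5]>>CO[C:3]1=[CH:4][C@H:2]2C[C@@H:1]1[O:5][C@@H:8]2COC(C)=O`. On the two meta paths C1-C8 and C2-O5 form; the exo meta reaction is drawn `CO[C:3]1=[CH:1]C[CH:2]=[CH:4]1.CC(=O)OC[CH:8]=[O:5]>>CO[C:3]1=[CH:4][C@H:2]2C[C@@H:1]1[C@H:8](COC(C)=O)[O:5]2`. Each pair comes in an exo and an endo form, named after the acetoxymethyl group, and the endo products are `COC1=C[C@@H]2C[C@H]1O[C@@H]2COC(C)=O` for para and `COC1=C[C@@H]2C[C@H]1[C@H](COC(C)=O)O2` for meta. How far has each new bond come at its transition state, how high is each barrier, and can the calculation separate the paths at all?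

Bond orders are Wiberg bond orders in the IAO basis, at B3LYP-D3(BJ)/def2-SVP. Start with the meta paths. C1-C8 has made 58% of its change in bond order at the transition state of the endo meta path, and C2-O5 has made 30% of its change in bond order. In the exo form, C1-C8 has made 62% of its change in bond order at the transition state of the exo meta path, and C2-O5 has made 28% of its change in bond order. On the para side, C2-C8 has made 57% of its change in bond order at the transition state of the endo para path, and C1-O5 has made 34% of its change in bond order. Its exo counterpart comes next: C2-C8 has made 56% of its change in bond order at the transition state of the exo para path, and C1-O5 has made 34% of its change in bond order. Taking each transition state as a whole, on average the two forming bonds stand at 44% of their change in bond order at the transition state of the endo meta path, and on average the two forming bonds stand at 45% of their change in bond order at the transition state of the exo meta path. For the para pair, on average the two forming bonds stand at 45% of their change in bond order at the transition state of the endo para path, and on average the two forming bonds stand at 45% of their change in bond order at the transition state of the exo para path.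

Now the heights of the four paths. The level is ωB97M-V/def2-TZVP//B3LYP-D3(BJ)/def2-SVP in the gas phase, the energies are given in electronic energy and a barrier is counted from the separated molecules, unless something else is named. The calculation lines up the four paths in rising order of the barrier in electronic energy above the separated molecules at ωB97M-V/def2-TZVP//B3LYP-D3(BJ)/def2-SVP in the gas phase: the endo meta path, 15.8 kcal/mol, and the exo meta path, 15.9 kcal/mol, about the same; the endo para path, 21.1 kcal/mol; the exo para path, 22.7 kcal/mol. On the two meta forms, the barrier in electronic energy above the separated molecules at ωB97M-V/def2-TZVP//B3LYP-D3(BJ)/def2-SVP in the gas phase of the exo meta path and that of the endo meta path lie 0.1 kcal/mol apart, which counts as about the same. For this pair, the endo meta path and the exo meta path lie too close to name a winner. Turning to the para forms, the barrier in electronic energy above the separated molecules at ωB97M-V/def2-TZVP//B3LYP-D3(BJ)/def2-SVP in the gas phase of the endo para path lies 5.3 kcal/mol above that of the endo meta path, and the barrier in electronic energy above the separated molecules at ωB97M-V/def2-TZVP//B3LYP-D3(BJ)/def2-SVP in the gas phase of the exo para path lies 6.9 kcal/mol above that of the endo meta path. Across the series the calculation has a range of 6.9 kcal/mol between the lowest and the highest value of the barrier in electronic energy above the separated molecules at ωB97M-V/def2-TZVP//B3LYP-D3(BJ)/def2-SVP in the gas phase in the series.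

How do the transition states differ in position along the path? In the calculation, the transition state is central in all four paths. How evenly do the two new bonds progress? In rising order of the synchronicity at the transition state: the exo meta path, 0.62; the endo meta path, 0.68; the endo para path, 0.75, and the exo para path, 0.75, about the same. Which of the two new bonds has come further? On the meta side, at the transition state of the endo meta path, C2-O5 is less advanced than C1-C8, and at the transition state of the exo meta path, C2-O5 is less advanced than C1-C8. On the para side, C2-C8 is further along than C1-O5 at the transition state of the endo para path, and at the transition state of the exo para path, C2-C8 is further along than C1-O5.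

What remains is the energy between the two sides of each reaction. For the endo products, the calculation arrives at a reaction energy of -14.8 kcal/mol in electronic energy between the separate, relaxed molecules of the two sides at ωB97M-V/def2-TZVP//B3LYP-D3(BJ)/def2-SVP in the gas phase on the endo meta path and a reaction energy of -14.6 kcal/mol in electronic energy between the separate, relaxed molecules of the two sides at ωB97M-V/def2-TZVP//B3LYP-D3(BJ)/def2-SVP in the gas phase on the endo para path. The exo products come to a reaction energy of -15.1 kcal/mol in electronic energy between the separate, relaxed molecules of the two sides at ωB97M-V/def2-TZVP//B3LYP-D3(BJ)/def2-SVP in the gas phase on the exo meta path and a reaction energy of -13.6 kcal/mol in electronic energy between the separate, relaxed molecules of the two sides at ωB97M-V/def2-TZVP//B3LYP-D3(BJ)/def2-SVP in the gas phase on the exo para path.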